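How far apart do the two reaction energies of this nitrile imine step stand, and in which direction?

Let us begin with the drawing, `Fc1cccc([C:6]#[N+:1][N-:2][C:4]2=[C:5]([CH3:9])CCC2)c1>>Fc1cccc(/[CH:6]=[N:1]/[N:2]=[C:4]2/CCC[C:5]2=[CH2:9])c1`, and with what sits at the reacting atoms. C6 bears a phenyl ring with a fluorine meta to it. C9 is a methyl carbon attached to C5, a carbon of the cyclopentene ring. As drawn, from left to right, this step is a [1,6] shift of hydrogen from a methyl group, cis to the dipole on the far carbon of the vinyl group, to the nitrile carbon of an N-vinyl nitrile imine, giving an azine. This shift is one of two rival steps of this nitrile imine, and this calculation does not show it to beat the other, ring closure to a 4H-pyrazole.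

Now take each side in turn. The molecule on the left is a nitrile imine, overall neutral, with a formal plus charge on N1 and a formal minus charge on N2. N2 is attached to C4, and the ring double bond is C4-C5. The molecule on the right is an azine with no formal charges, and its ring carries an exocyclic methylene group at C5.

One bond is new on the product side, C6-H9, and one is gone, C9-H9. H9 is one of the three hydrogens of the methyl group, which leaves C9 as a methylene end with two. The multiple bonds of the chain are redrawn as well. C9-C5 rises to a double bond, and C4-N2 rises to a double bond. C5-C4 drops to a single bond. N1-C6 is drawn triple in the reactant and double in the product.

The level is B3LYP-D3(BJ)/def2-SVP in the gas phase, for geometries and harmonic frequencies too; both reaction energies are taken between the reactant and the product, each at its lowest located minimum, the reactant side's energy being taken off the product side's; the class is one in which one molecule becomes another; each species counts as an ideal gas at 1 atm, 298.15 K; what is called the entropy term is minus the temperature times the change of entropy: plus where entropy is lost, minus where it is gained. This step's reaction energy is -21.5 kcal/mol in electronic energy and -19.2 kcal/mol in free energy: a correction of +2.3 kcal/mol. Of this correction +0.2 kcal/mol is zero-point energy and thermal enthalpy and +2.1 kcal/mol the entropy term. Whatever the class, over 17,607 computed steps in which one molecule becomes another, the largest with 26 non-hydrogen atoms, the median of the corrections is +0.1 kcal/mol and four in five fall between -1.6 kcal/mol and +3.1 kcal/mol; for a step whose class is not counted, that gives the rule by the count of molecules: the electronic reaction energy as it stands, margin 3.0 kcal/mol. Within the class, over 99 counted steps, the correction has its median at +1.4 kcal/mol; +0.6 kcal/mol to +2.5 kcal/mol holds four of five; the step told here stands inside that range. For a further step of the class: add 1.4 kcal/mol to its electronic reaction energy to obtain the one in free energy; margin 1.1 kcal/mol (how far that range reaches from its median: at least four in five of the counted steps stay within that margin); a margin here is on the correction alone, not on the reaction energy's own accuracy; this class's margin exceeds half of its median correction (1.1 kcal/mol against 1.4 kcal/mol): four in five counted steps are corrected the same way, by anything from +0.6 kcal/mol to +2.5 kcal/mol, so the class's rule gives the sign rather than the amount. This step by the count of molecules: -21.5 kcal/mol unchanged, against -19.2 kcal/mol from the calculation, a gap of 2.3 kcal/mol, inside the count's margin of 3.0 kcal/mol. By the class's median, -21.5 kcal/mol plus 1.4 kcal/mol, the estimate for this step is -20.1 kcal/mol: a gap of 0.9 kcal/mol to the computed -19.2 kcal/mol, inside the class's margin of 1.1 kcal/mol; of the two the class's rule lands nearer. This step's electronic reaction energy is better taken from ωB97M-V/def2-TZVP, which on the same geometries gives -28.9 kcal/mol.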